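`Clc1ccc[c:1]([S@@+:5]([CH2-:9])[CH2:7][CH3:6])c1`

I read the sulfur first. S5 carries three carbons: C1 of an aryl ring with a chlorine meta to it, C7 of an ethyl group, and C9, a methylene end. As drawn, S5 has a formal plus charge and C9 a formal minus charge. C6 is the methyl carbon of the ethyl group, and H6 is one of its hydrogens.

Written out, the change is `Clc1ccc[c:1]([S@@+:5]([CH2-:9])[CH2:7][CH3:6])c1>>Clc1ccc[c:1]([S:5][CH3:9])c1.[CH2:7]=[CH2:6]`.

Comparing the two sides, H6 moves from C6 to C9, which forms H6-C9 and breaks H6-C6. C7-S5 breaks as well, and C6-C7 rises to a double bond. Those two carbons leave as ethene, and the sulfur stays on as a neutral sulfide with C9 now a methyl group.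

As drawn, from left to right, this step is an alpha',beta elimination of a free sulfonium ylide over five centres, the ylide carbon taking the beta hydrogen, giving an alkene and a sulfide.

How high is the climb to the saddle point of this step? When someone quotes that barrier, how far does the number move with the method used? And where does the step end in energy?

Before any figure means anything to me, I want its terms stated: the level is ωB97M-V/def2-TZVP//B3LYP-D3(BJ)/def2-SVP in the gas phase, the energies are given in electronic energy and a barrier is counted from the reactant at its lowest located minimum, unless something else is named. With those terms, the climb comes out as a 20.7 kcal/mol barrier at ωB97M-V/def2-TZVP//B3LYP-D3(BJ)/def2-SVP in the gas phase, in electronic energy, above the reactant at its lowest located minimum.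

Now keep every geometry fixed and change only the method that scores its energy. Across the methods tried in the calculation, the barrier in electronic energy above the reactant at its lowest located minimum in the gas phase, always with the saddle point and the minima on both sides as optimised at B3LYP-D3(BJ)/def2-SVP, comes to 12.3 kcal/mol at B3LYP-D3(BJ)/def2-SVP, 13.3 kcal/mol at B3LYP/6-31G(d), 13.5 kcal/mol at B3LYP-D3(BJ)/6-31G(d), 19.8 kcal/mol at M06-2X/def2-TZVP and 20.7 kcal/mol at ωB97M-V/def2-TZVP.

Two comparisons turn those figures into plain differences from the method that built the geometries. The first keeps the functional and swaps the basis set.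

Set against B3LYP-D3(BJ)/def2-SVP, B3LYP-D3(BJ)/6-31G(d)//B3LYP-D3(BJ)/def2-SVP raises the barrier, counted from the reactant at its lowest located minimum, by 1.2 kcal/mol; both barriers are in electronic energy in the gas phase.

The second swaps both the functional and the basis set.

Set against B3LYP-D3(BJ)/def2-SVP, M06-2X/def2-TZVP//B3LYP-D3(BJ)/def2-SVP raises the barrier, counted from the reactant at its lowest located minimum, by 7.5 kcal/mol; both barriers are in electronic energy in the gas phase.

That leaves the end of the step, with the sulfide and ethene formed.

The geometry method reports a -34.2 kcal/mol reaction energy at B3LYP-D3(BJ)/def2-SVP in the gas phase, in electronic energy, between the minima at the two ends of the path. The step ends with a -29.9 kcal/mol reaction energy at ωB97M-V/def2-TZVP//B3LYP-D3(BJ)/def2-SVP in the gas phase, in electronic energy, between the minima at the two ends of the path.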